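`CO[C:3]1=[C:6](c2ccccn2)[CH2:9][N:8]=[N:4][CH2:5]1>>CO[C:3]([C:6](c1ccccn1)=[CH2:9])=[CH2:5].[N:8]#[N:4]`

`CO[C:3]1=[C:6](C=O)[CH2:9][N:8]=[N:4][CH2:5]1>>CO[C:3]([C:6](C=O)=[CH2:9])=[CH2:5].[N:8]#[N:4]`

One class holds both reactions shown: taken from left to right as drawn, either one is a retro-Diels-Alder loss of dinitrogen from a 3,6-dihydropyridazine to a diene.

The single change between the two structures is the group on C6: a 2-pyridyl ring in the 2-pyridyl member, a formyl group in the formyl member. The left-hand side of each reaction is one molecule, a six-membered ring with two neighbouring nitrogen atoms. The ring runs through C3, C6, C9, N8, N4 and C5, and C3 carries a methoxy group. The right-hand side holds two molecules: an open-chain diene and dinitrogen. Two bonds of the left-hand side are gone there, C9-N8 and C5-N4, so the ring is open and the two nitrogen atoms stand as a separate molecule. C9-C6 rises to a double bond, C3-C5 rises to a double bond, N4-N8 rises to a triple bond, and C6-C3 drops to a single bond. On each side the changed group is bonded directly to C6, an atom whose bonds change. On the left-hand side C6 is a ring atom one bond from C9, an end of the broken bond C9-N8; on the right-hand side C6 is an inner carbon of the diene, between C9 and C3. The other broken bond, C5-N4, has C3 between its carbon and C6.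

One definition serves both members: right-hand side less left-hand side, taken between the separate, relaxed molecules of the two sides; two reaction energies within 1.0 kcal/mol of each other are too close to call; otherwise the more negative one is named as the lower; reactants and products keep their gas-phase structures, and the solvent model is applied to these in a single-point calculation; what is compared throughout is the electronic reaction energy at B3LYP-D3(BJ)/def2-SVP. In the gas phase the 2-pyridyl member shows a reaction energy of -30.1 kcal/mol, the formyl member one of -31.2 kcal/mol, so that the formyl member lies 1.1 kcal/mol lower. For the reaction energy in a conductor-like polarizable continuum model of toluene the calculation returns -28.2 kcal/mol for the 2-pyridyl member and -28.1 kcal/mol for the formyl member: a difference of 0.1 kcal/mol, too close to call. Run the formyl member's reaction forwards and the 2-pyridyl member's backwards, on paper: the energy of that exchange is the formyl member's reaction energy less the 2-pyridyl member's. As the medium changes, the 2-pyridyl member's reaction energy shifts by +1.9 kcal/mol, the formyl member's by +3.1 kcal/mol; the difference was -1.1 kcal/mol and becomes +0.1 kcal/mol: a change of 1.2 kcal/mol. In this class, where 315 pairs of 253 reactions are counted, a reaction energy shifts by 1.7 kcal/mol in the median, a difference by 0.2 kcal/mol (sizes only); eight in ten differences change by 0.4 kcal/mol at most; for the 240 pairs that can be ranked in the gas phase, the ranking in the conductor-like model of toluene is the same in 233, reversed in none and too close to call in 7; this pair was itself counted. On a further pair from this class, the difference in the gas phase is kept as the estimate in the conductor-like model of toluene, with 0.4 kcal/mol either way covering eight cases out of ten; in 233 of the 240 ranked pairs the lower member stays the same; for a single reaction energy the median shift is 1.7 kcal/mol, two times the difference's 0.2 kcal/mol or more; the counts compare one setting with the other and give no verdict on the continuum model. For this pair the rule is off by 1.2 kcal/mol, a miss outside the 0.4 kcal/mol that covers eight pairs in ten; the ranking that can be given in the gas phase, with the formyl member lower, is too close to call in the conductor-like model of toluene.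

How often such an estimate holds was counted on some computed cases of the class; for further cases it may hold less often.

On the same geometries the more reliable ωB97M-V/def2-TZVP gives gas-phase reaction energies of -38.1 kcal/mol for the 2-pyridyl member and -37.3 kcal/mol for the formyl member. By those values the two reaction energies are too close to rank. In toluene, by the same solvent shifts as above, they become -36.2 kcal/mol for the 2-pyridyl member and -34.2 kcal/mol for the formyl member, so there the 2-pyridyl member has the lower reaction energy.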